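Which bonds change in the step `[H]/N=[C:3](/C)[N:1](C)C.N[N:2]=[CH2:9]>>[H]/N=[C:3](/C)[N:2](N)[CH2:9][N:1](C)C`, and what barrier does it carry? In `[H]/N=[C:3](/C)[N:1](C)C` C3 carries a methyl group and a doubly bonded imine nitrogen with its hydrogen, and its third neighbour is N1, which bears two methyl groups. In `N[N:2]=[CH2:9]` the double bond joins N2 to the methylene end C9, and N2 carries an amino group. A class here gathers steps in which the same bonds change; in this step two carbon-nitrogen bonds form, a carbon-nitrogen bond breaks and a carbon-nitrogen double bond becomes a single bond; its fellow members are steps that start from two molecules, from a public data set, recomputed here. In the steps of one class the same bonds change and the same ones share an atom; the members have at most 10 non-hydrogen atoms. Between labelled atoms, the N1-C9 bond forms between the dimethylamino nitrogen and the methylene end, and the C3-N2 bond forms between the methyl-bearing carbon and the amino-bearing nitrogen. The N1-C3 bond breaks, and C9-N2 drops to a single bond. Each of N1, C3, N2 and C9 stands in two of these four bonds, and at the saddle point these reacting atoms form a ring of four atoms. New in `[H]/N=[C:3](/C)[N:2](N)[CH2:9][N:1](C)C` are the bonds N1-C9 and C3-N2: N2 now bears C3, C9 and the amino group on single bonds, C9 is a methylene link between N2 and N1, and C3 bears N2 in place of N1. The two barriers told here count from the separated molecules; in this class two molecules meet at the saddle point; all at B3LYP-D3(BJ)/def2-SVP in the gas phase, the geometries and harmonic frequencies too. To the electronic barrier is added the change in zero-point energy, the energy that a molecule's vibrations keep even at absolute zero. With zero-point energy the barrier of this step reads 47.8 kcal/mol, in electronic energy 45.7 kcal/mol: they differ by the correction, +2.1 kcal/mol. 102 steps of the class are counted: their median correction is +1.2 kcal/mol, and four of five run from +0.1 kcal/mol to +1.9 kcal/mol; this step's correction lies over that range. With only the electronic barrier of a further step in hand: add 1.2 kcal/mol, keep 1.1 kcal/mol as margin; at least four of five counted steps lay inside. 45.7 kcal/mol plus 1.2 kcal/mol makes 46.9 kcal/mol; computed: 47.8 kcal/mol; the gap, 0.9 kcal/mol, lies inside the margin; the margin is the longer of that range's two sides from the median, so a step beyond the end nearer the median can still lie inside it.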